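`Fc1c(F)c(F)c([C:7]2=[CH:3][C@@H:4]([B:5]3OCCO3)[CH:6]=[CH:1]2)c(F)c1F`

Two bonds to keep in view: B5-C6 has to form and B5-C4 has to break, in `Fc1c(F)c(F)c([C:7]2=[CH:3][C@@H:4]([B:5]3OCCO3)[CH:6]=[CH:1]2)c(F)c1F>>Fc1c(F)c(F)c([C:7]2=[CH:1][C@H:6]([B:5]3OCCO3)[CH:4]=[CH:3]2)c(F)c1F`. As drawn, from left to right, this step is a [1,5]-sigmatropic shift of a boryl group around a cyclopentadiene ring. The two sides of this step are mirror images of one molecule, which a drawing without stereo marks does not show: the step is degenerate.

Reactant first. The cyclopentadiene ring has five carbons, in this order round the ring: C7, C3, C4, C6, C1. C4 is the one saturated ring carbon, and it carries one hydrogen and the boron atom B5. The ring's two double bonds are C7-C3 and C6-C1, and the single bond C1-C7 joins them. C3, C6 and C1 each carry one hydrogen. C7 carries a pentafluorophenyl group, with fluorine on all five free positions of that benzene ring. C7 lies two ring bonds from C4 and two ring bonds from C6, and C4 and C6 are direct neighbours. B5 has three bonds: one to C4 and one to each of two oxygens. A two-carbon chain links those oxygens, which gives a five-membered ring of B5, both oxygens and two methylene carbons.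

In the product, B5-C6 is the new bond, and C6 is now the saturated ring carbon, bearing one hydrogen and B5. C4 now bears one hydrogen. C4-C3 rises to a double bond, and so does C1-C7. C6-C1 drops to a single bond, and so does C7-C3.

Electronic energies in the gas phase, barriers from the reactant at its lowest located minimum; both levels on geometries from B3LYP-D3(BJ)/def2-SVP. From B3LYP-D3(BJ)/def2-SVP to ωB97M-V/def2-TZVP this step's barrier goes from 13.0 kcal/mol to 13.1 kcal/mol: by +0.1 kcal/mol. Computed alike, 92 steps of its class show a median move of -0.7 kcal/mol; the middle eight tenths reach from -2.2 kcal/mol to +0.2 kcal/mol: this step lies inside that span. The median move of the class, -0.7 kcal/mol, falls short of the allowance in size, so the allowance weighs more; take the barrier at B3LYP-D3(BJ)/def2-SVP of a next step computed alike and add the median of its class; the barrier at ωB97M-V/def2-TZVP should lie within 1.5 kcal/mol of that: it held in eight of ten or more of these steps. Before anything is added, this step's two barriers stand 0.1 kcal/mol apart; the sum comes to 12.3 kcal/mol with the median, 0.8 kcal/mol away: within the allowance; on this step the median added makes the miss larger, not smaller. The 92 steps counted do not include this step.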